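`CCOC(=O)[C@:3]1(CC)[CH2:2][C:5](=O)[O:7]1`

Reading this like any substrate on the bench, C3 carries an ethyl group and an ethyl ester group, and it is also bonded to the ring oxygen O7 and to the methylene carbon C2: `CCOC(=O)[C@:3]1(CC)[CH2:2][C:5](=O)[O:7]1>>CCOC(=O)[C:3](CC)=[CH2:2].O=[C:5]=[O:7]`.

As drawn, from left to right, this step is a loss of carbon dioxide from a beta-lactone ([2+2] cycloreversion to an alkene).

The reactant is a single molecule with a ring of four atoms: going round, C3, C2, C5, O7 and back to C3. C5 is the carbonyl carbon of the ring, with a doubly bonded oxygen outside the ring and a single bond to O7, so the ring contains an ester link of its own. C2 bears two hydrogens and has no substituent. C3 is the one ring atom with carbon groups attached outside the ring, and as drawn it is a stereocentre, with four different groups on it: the ethyl, the ethyl ester, C2 and O7. Neither the ethyl group nor the ester on C3 has a bond on the list of changes, and the hydrogens on C2 stay where they are.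

Two bonds break, C2-C5 and C3-O7. They lie on opposite sides of the ring, so the ring comes apart into two fragments, one holding C2 and C3, the other holding C5 and O7. C2-C3 rises to a double bond, and O7-C5 rises to a double bond. One product is `[CH2:2]=[C:3](CC)C(=O)OCC`, in which C2 is a terminal methylene, and C3 bears the ethyl and ester groups and ceases to be a stereocentre. The other is `O=[C:5]=[O:7]`, in which C5 bears O7 and its old carbonyl oxygen, each by a double bond.

Both barriers are electronic energies in the gas phase, counted from the reactant at its lowest located minimum, on geometries from B3LYP-D3(BJ)/def2-SVP. From B3LYP/def2-SVP to B3LYP-D3(BJ)/def2-SVP this step's barrier goes from 35.9 kcal/mol to 34.6 kcal/mol: by -1.3 kcal/mol. In its class, 167 steps computed alike, the same change comes to -0.8 kcal/mol in the median and to between -1.3 kcal/mol and -0.5 kcal/mol in eight of ten: this step lies at the lower edge of that span. Add the class's median to a barrier at B3LYP/def2-SVP: in eight of ten or more of these steps the sum lay within 0.5 kcal/mol of the barrier at B3LYP-D3(BJ)/def2-SVP; on a next step of the class allow for as much. On this step itself 35.9 kcal/mol with the median added gives 35.1 kcal/mol, 0.5 kcal/mol from the 34.6 kcal/mol at B3LYP-D3(BJ)/def2-SVP: within that allowance; taken as it is, the barrier at B3LYP/def2-SVP misses that at B3LYP-D3(BJ)/def2-SVP by 1.3 kcal/mol; this step is one of the 167 steps counted.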